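Which bonds have to be made and broken in `O=[S@@:5]1[CH2:8][CH:6]=[CH:3][CH2:4][O:2]1>>O=[S:5]=[O:2].[CH2:8]=[CH:6][CH:3]=[CH2:4]`, and how high is the barrier of this step? The step drawn here, read from left to right, is a retro-hetero-Diels-Alder loss of sulfur dioxide from a sultine to a diene.

Two bonds have to be broken: C8-S5, between sulfur and a methylene carbon, and C4-O2, between the other methylene carbon and the ring oxygen. No bond joins two atoms that are unconnected in the sultine; each bond that is made is a second bond between atoms already joined. C8-C6 rises to a double bond, C3-C4 rises to a double bond, and O2-S5 rises to a double bond, while C6-C3 drops to a single bond.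

The sultine is a ring of six atoms as drawn, running S5, C8, C6, C3, C4, O2 and back to S5. Beyond the ring atoms, S5 carries a doubly bonded oxygen without a label, and S5 is drawn as a stereocentre. C8 and C4 each carry two hydrogens, C6 and C3 one hydrogen each, and C6-C3 is the one carbon-carbon double bond of the ring. No substituent stands on any ring carbon. The unlabelled oxygen keeps its double bond to sulfur as drawn.

The transition state is endo, and at this saddle point the reacting atoms form a ring of six atoms.

One molecule becomes two. In sulfur dioxide `O=[S:5]=[O:2]`, S5 bears two doubly bonded oxygens, O2 and the unlabelled one, and is a stereocentre no more. The diene `[CH2:8]=[CH:6][CH:3]=[CH2:4]` is an open chain of four carbons, with C8 and C4 as its methylene ends.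

Gas phase, electronic energies, barriers from the reactant at its lowest located minimum; the geometries come from B3LYP-D3(BJ)/def2-SVP. 21.9 kcal/mol at B3LYP/def2-SVP, 21.5 kcal/mol at B3LYP-D3(BJ)/def2-SVP: this step's barrier moves by -0.4 kcal/mol between the two. That move has a median of -0.5 kcal/mol in its class (82 steps computed alike) and runs from -2.0 kcal/mol to +0.2 kcal/mol in eight of ten: this step lies inside that span. A small median move, -0.5 kcal/mol: what counts on a next step of this class computed alike is the allowance, 1.5 kcal/mol around the barrier at B3LYP/def2-SVP with the median added: it held in eight of ten or more of these steps. On this step itself 21.9 kcal/mol with the median added gives 21.4 kcal/mol, 0.1 kcal/mol from the 21.5 kcal/mol at B3LYP-D3(BJ)/def2-SVP: within that allowance; with nothing added the two barriers lie 0.4 kcal/mol apart; this step is one of the 82 steps counted.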